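`[CH:3]#[N+:7][CH2-:5].C[C:2]#[C:8]c1cccc(C(F)(F)F)c1`

Two bonds have to be made, C3-C2 and C5-C8, and no bond has to break outright in `[CH:3]#[N+:7][CH2-:5].C[C:2]#[C:8]c1cccc(C(F)(F)F)c1>>C[C:2]1=[C:8](c2cccc(C(F)(F)F)c2)[CH2:5][N:7]=[CH:3]1`. As drawn, from left to right, this step is a 1,3-dipolar cycloaddition of a nitrile ylide to an alkyne. The ylide `[CH:3]#[N+:7][CH2-:5]` is a chain of three heavy atoms: C3 carries one hydrogen and is joined by a triple bond to N7, which bears the formal positive charge, and N7 is joined by a single bond to C5, a methylene end with the formal negative charge. The alkyne `C[C:2]#[C:8]c1cccc(C(F)(F)F)c1` has its triple bond between C2 and C8. C2 carries a methyl group. C8 carries a phenyl ring, and that ring has a trifluoromethyl group meta to the alkyne. Neither alkyne carbon has a hydrogen, and the two ends of the alkyne carry different groups, while the two ends of the ylide carry different numbers of hydrogens. The two new bonds link the ends of the ylide chain to the ends of the alkyne. In the product `C[C:2]1=[C:8](c2cccc(C(F)(F)F)c2)[CH2:5][N:7]=[CH:3]1` a new five-membered ring runs through C2, C8, C5, N7 and C3: C2 bears the methyl group, C8 the aryl ring, C5 two hydrogens and C3 one hydrogen. C2-C8 is now a double bond, the triple bond at N7 has become a double bond, and both formal charges are gone. Gas phase, electronic energies, barriers from the complex of the two partners; the geometries come from B3LYP-D3(BJ)/def2-SVP. Between B3LYP-D3(BJ)/def2-SVP and ωB97M-V/def2-TZVP this step's barrier moves by +0.8 kcal/mol: from 13.1 kcal/mol to 13.9 kcal/mol. Over 42 steps of the class, computed alike, that change has a median of +1.2 kcal/mol; its middle eight tenths run from +0.4 kcal/mol to +1.8 kcal/mol: this step lies inside that span. For a next step of this class computed alike, add the class's median to its barrier at B3LYP-D3(BJ)/def2-SVP and allow 0.8 kcal/mol either way for the barrier at ωB97M-V/def2-TZVP: eight of ten or more of the counted steps lay inside. With nothing added this step's barriers at B3LYP-D3(BJ)/def2-SVP and at ωB97M-V/def2-TZVP lie 0.8 kcal/mol apart; with the median added the sum reads 14.3 kcal/mol and misses by 0.4 kcal/mol: within the allowance. This step is itself among the 42 steps counted.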